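What does it take to close the five-membered ring of the product in `N#CC[C:1]#[N+:7][S-:9].C/[N:4]=[CH:2]/CCC#N>>C[N:4]1[S:9][N:7]=[C:1](CC#N)[C@@H:2]1CCC#N`? As drawn, from left to right, this step is a 1,3-dipolar cycloaddition of a nitrile sulfide to an imine. This way round is computed here as a rival to the other one; whether partners of these two kinds take it in an experiment is not said here. Partner A is `N#CC[C:1]#[N+:7][S-:9]`, which bears C1, N7 and S9, and partner B is `C/[N:4]=[CH:2]/CCC#N`, which bears C2 and N4.

The drawing settles the bookkeeping. Two bonds form, C1-C2 and S9-N4, and no sigma framework of either partner is drawn as breaking. C2-N4, drawn double in partner B, drops to a single bond. C1-N7, drawn triple in partner A, ends up as a double bond inside the new ring. Partner A carries a formal positive charge on N7 and a formal negative charge on S9, and its cyanomethyl group stays attached to C1. Partner B has a methyl group on N4 and a cyanoethyl chain on C2, and C2 becomes a stereocentre in the product. Neither cyano group takes part in the bonds that change.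

Several questions stay open. How long are the two new bonds at the transition state, and how far have they come there? Does the path pass through an intermediate? How high is the climb? Do the frontier orbitals single out one direction of electron flow? And what is the price of the shape that each partner must adopt?

The optimised saddle point has C1-C2 at 2.17 Å and S9-N4 at 2.50 Å at the transition state. The finished ring has C1-C2 at 1.55 Å at the product end of the path and S9-N4 at 1.75 Å. Bond orders are Wiberg bond orders in the IAO basis and charges are IAO charges, at B3LYP-D3(BJ)/def2-SVP. In these terms, the bond order of C1-C2 at the transition state, 0.35, and that of S9-N4, 0.30, are about the same. On average the two forming bonds stand at 35% of their change in bond order at the transition state. The two multiple bonds in question have a bond order of 2.06 for C1-N7 and a bond order of 1.58 for C2-N4. The transition state is early, and the path has a single stage.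

Now the height of the climb. The level is ωB97M-V/def2-TZVP//B3LYP-D3(BJ)/def2-SVP in the gas phase and the energies are given in electronic energy with zero-point energy, unless something else is named; a barrier is counted from the separated molecules. The calculation arrives at a 13.2 kcal/mol barrier in electronic energy with zero-point energy above the separated molecules at ωB97M-V/def2-TZVP//B3LYP-D3(BJ)/def2-SVP in the gas phase.

On the frontier orbitals of the two partners, the gap from the HOMO of partner A to the LUMO of partner B at B3LYP-D3(BJ)/def2-SVP, 5.9 eV, and the gap from the HOMO of partner B to the LUMO of partner A at B3LYP-D3(BJ)/def2-SVP, 5.9 eV, are about the same. On the price of shape, the electronic distortion energy of partner B at B3LYP-D3(BJ)/def2-SVP in the gas phase, 12.9 kcal/mol, is smaller than that of partner A, 21.0 kcal/mol. The 21.0 kcal/mol of electronic energy to distort partner A, the 12.9 kcal/mol of electronic energy to distort partner B and the electronic interaction energy of -26.9 kcal/mol between them add up to the barrier of 7.0 kcal/mol in electronic energy above the separated molecules at B3LYP-D3(BJ)/def2-SVP in the gas phase.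

The calculation closes the step with a -40.6 kcal/mol reaction energy in electronic energy with zero-point energy between the separate, relaxed molecules of the two sides at ωB97M-V/def2-TZVP//B3LYP-D3(BJ)/def2-SVP in the gas phase.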